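In `O=c1o[cH:5][cH:3][cH:2][cH:1]1.CC/[CH:9]=[CH:4]/C=O>>CC[C@H:9]1[C@@H:1]2C(=O)O[C@@H:5]([CH:3]=[CH:2]2)[C@@H:4]1C=O` you have to make two bonds, C1-C9 and C5-C4. The step drawn here, read from left to right, is a Diels-Alder reaction of a 2-pyrone with an alkene. Where is the diene? It lies in the six-membered ring of the pyrone, which holds the ring oxygen, the lactone carbonyl carbon, C1, C2, C3 and C5. The diene runs over C1, C2, C3 and C5, with C1 bonded to the carbonyl carbon and C5 to the ring oxygen. And the alkene? It is an aldehyde of five carbons with its double bond at C9-C4: C9 bears an ethyl group and one hydrogen, and C4 bears the aldehyde group and one hydrogen. What becomes of the other bonds? C1-C2, C3-C5 and C9-C4 each drop to a single bond, and C2-C3 rises to a double bond. The product has a new six-membered carbon ring made of C1, C2, C3, C5, C4 and C9, and the lactone carbonyl carbon and ring oxygen now form a two-atom bridge between C1 and C5. Each of the four reacting atoms is now a saturated carbon with one hydrogen. Counted from the separated molecules: electronic energies, gas phase, geometries from B3LYP-D3(BJ)/def2-SVP throughout. The barrier of this step: 16.8 kcal/mol at B3LYP-D3(BJ)/def2-SVP; 20.5 kcal/mol at B3LYP-D3(BJ)/def2-TZVP; the move, +3.7 kcal/mol. In its class, 180 steps computed alike, the same change comes to +4.8 kcal/mol in the median and to between +4.0 kcal/mol and +6.1 kcal/mol in eight of ten: this step lies under the lower end of that span. The barrier at B3LYP-D3(BJ)/def2-TZVP of a next step computed alike is estimated by its barrier at B3LYP-D3(BJ)/def2-SVP with the class's median added, give or take 1.3 kcal/mol: it held in eight of ten or more of these steps. This step's own barriers, 16.8 kcal/mol at B3LYP-D3(BJ)/def2-SVP and 20.5 kcal/mol at B3LYP-D3(BJ)/def2-TZVP, differ by 3.7 kcal/mol; with the median added the sum reads 21.6 kcal/mol and misses by 1.1 kcal/mol: within the allowance; that allowance is the span's longer side from the median: a step can lie beyond the end nearer the median and within the allowance. This step is not among the 180 steps counted.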